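A tert-butyl group stands on the nitrogen of the nitrone and an ethyl group on the inner carbon of the alkyne: `CC(C)(C)[N+:1](=[CH2:3])[O-:9].CC[C:6]#[CH:5]>>CC[C:6]1=[CH:5][O:9][N:1](C(C)(C)C)[CH2:3]1`. As drawn, from left to right, this step is a 1,3-dipolar cycloaddition of a nitrone to an alkyne. In the nitrone `CC(C)(C)[N+:1](=[CH2:3])[O-:9]`, N1 bears the positive formal charge and has a double bond to C3, a methylene end with two hydrogens. N1 also has a single bond to O9, which bears the negative formal charge. In the alkyne `CC[C:6]#[CH:5]`, a triple bond joins C5 and C6. C5 is the terminal carbon, with one hydrogen, and C6 is the carbon with the ethyl group. Two bonds form. C3-C6 joins the methylene end of the nitrone to the alkyne carbon with the ethyl group, and O9-C5 joins the oxygen to the alkyne carbon with the hydrogen. C3-N1 drops to a single bond, and C6-C5 drops to a double bond. The product `CC[C:6]1=[CH:5][O:9][N:1](C(C)(C)C)[CH2:3]1` is a five-membered ring, running O9, N1, C3, C6, C5, and it carries no formal charge. Barriers are heights above the separated molecules; all barriers rest on electronic energies from B3LYP-D3(BJ)/def2-SVP; nothing was optimised in a solvent model: the gas-phase geometries are kept, and the energy in such a model is computed on them as they are. This step's barrier stands at 10.2 kcal/mol in the gas phase and at 12.1 kcal/mol in a conductor-like polarizable continuum model of toluene; the shift with the change of medium is +1.9 kcal/mol. Across the 474 steps counted in this class, this change of medium moves the barrier by +2.1 kcal/mol in the median; +1.3 kcal/mol to +2.7 kcal/mol covers eight of ten steps; this step belongs to those counted and lies within that span. Turning to a further step of this class, the estimate of the barrier in the conductor-like model of toluene is the value in the gas phase plus 2.1 kcal/mol, in most cases within 0.8 kcal/mol (so far does the span reach from its median); that margin is on the change of medium alone. This step's barrier by the rule is 10.2 kcal/mol plus 2.1 kcal/mol, which is 12.3 kcal/mol; the calculation in the conductor-like model of toluene gives 12.1 kcal/mol, and that leaves 0.2 kcal/mol, inside the margin; the barrier in the gas phase, left as it is, lies 1.9 kcal/mol from the value computed in the conductor-like model of toluene.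

How often such an estimate holds was counted on some computed cases of the class; for further cases it may hold less often.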